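Bonds to make and break, in `CCO[C:10](=[CH2:7])/[CH:4]=[CH:9]\[CH:11]=[CH:8]/[CH3:3]`: H3-C3 breaks, whichever way the hydrogen goes. The new bond to H3 is where the fork lies. I count along the chain from the methyl carbon: C3, C8, C11, C9, C4, C10, C7. C4 is the fifth atom. C7 is the seventh, the methylene end of the chain, and its neighbour C10 carries the ethoxy group.

One way is `CCO[C:10](=[CH2:7])/[CH:4]=[CH:9]\[CH:11]=[CH:8]/[CH3:3]>>CCO/[C:10]([CH3:7])=[CH:4]/[CH:9]=[CH:11]\[CH:8]=[CH2:3]`. H3-C7 forms and H3-C3 breaks. I walk along the chain and redraw it. C3-C8 rises to a double bond. C11-C9 rises to a double bond. C4-C10 rises to a double bond. C8-C11 drops to a single bond. C9-C4 drops to a single bond. C10-C7 drops to a single bond. Every link of the chain is redrawn on this path.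

The other way is `C=C(OCC)/[CH:4]=[CH:9]\[CH:11]=[CH:8]/[CH3:3]>>C=C(OCC)[CH2:4]/[CH:9]=[CH:11]\[CH:8]=[CH2:3]`. H3-C4 forms and H3-C3 breaks. C3-C8 rises to a double bond and C11-C9 rises to a double bond. C8-C11 drops to a single bond and C9-C4 drops to a single bond. The methylene end keeps its double bond here, and the ethoxy group stays beside it.

So I have one bond in common and two different new bonds. Three things are open. What do the changing bonds measure at each transition state? How high is each barrier? What sets the two transition states apart?

I take the transition states now, and I fix my terms: bond orders are Wiberg bond orders in the IAO basis and charges are IAO charges, at B3LYP-D3(BJ)/def2-SVP. I begin with the one-seven hydrogen shift to EZ-alkenes. The optimised structure has lengths of 1.40 Å for H3-C7 and 1.36 Å for H3-C3 at the transition state of the one-seven hydrogen shift to EZ-alkenes path. Do the two bonds to H3 keep pace? H3-C3 and H3-C7 are about equally far along at the transition state of the one-seven hydrogen shift to EZ-alkenes path.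

Now the one-five hydrogen shift to Z-alkene, with its own pair of bonds to H3. Its saddle point shows lengths of 1.46 Å for H3-C4 and 1.43 Å for H3-C3 at the transition state of the one-five hydrogen shift to Z-alkene path. I ask the same question of this pair. H3-C3 and H3-C4 are about equally far along at the transition state of the one-five hydrogen shift to Z-alkene path. And where does each saddle point stand on its path? In the calculation, the transition state is central in both paths.

Energies come next. The setting, unless another is named: electronic energy, ωB97M-V/def2-TZVP//B3LYP-D3(BJ)/def2-SVP, the gas phase, with a barrier measured from the reactant at its lowest located minimum. Both paths leave the same structure, `C=C(/C=C\C=C/C)OCC`. How high is each barrier? From the one-five hydrogen shift to Z-alkene path to the one-seven hydrogen shift to EZ-alkenes path the barrier in electronic energy above the reactant at its lowest located minimum at ωB97M-V/def2-TZVP//B3LYP-D3(BJ)/def2-SVP in the gas phase goes down by 11.4 kcal/mol, from 41.2 kcal/mol to 29.8 kcal/mol. With that gap on the page, the one-seven hydrogen shift to EZ-alkenes path is favoured over the one-five hydrogen shift to Z-alkene path, of the paths computed. I note it and move on.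

What about the two products against the reactant? For the two ends of the paths, the reaction energy in electronic energy between the reactant and the product, each at its lowest located minimum at ωB97M-V/def2-TZVP//B3LYP-D3(BJ)/def2-SVP in the gas phase on the one-five hydrogen shift to Z-alkene path, 1.8 kcal/mol, is higher than that on the one-seven hydrogen shift to EZ-alkenes path, -2.9 kcal/mol.

Now I go back to the transition states, one question at a time. On each path H3 passes from one carbon to another. What does the charge say? The two paths are about the same in the charge on H3 and the charge on C3, all at the transition state. The receiving carbons are a different matter, C7 on one path and C4 on the other. For these two atoms the calculation has a charge of -0.37 e on C7 at the transition state of the one-seven hydrogen shift to EZ-alkenes path, beside a charge of -0.22 e on C4 at the transition state of the one-five hydrogen shift to Z-alkene path.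

One further pair of barriers belongs here, from the geometry's own functional: the barrier in electronic energy above the reactant at its lowest located minimum at B3LYP-D3(BJ)/def2-SVP in the gas phase on the one-seven hydrogen shift to EZ-alkenes path, 23.6 kcal/mol, is lower than that on the one-five hydrogen shift to Z-alkene path, 40.1 kcal/mol.

Last comes the bond that both paths break. H3-C3 at the transition state of the one-five hydrogen shift to Z-alkene path, 1.43 Å, is longer than that bond at the transition state of the one-seven hydrogen shift to EZ-alkenes path, 1.36 Å. Does the barrier go along with the H3-C3 distance at the transition state? In this pair the lower barrier in electronic energy above the reactant at its lowest located minimum at ωB97M-V/def2-TZVP//B3LYP-D3(BJ)/def2-SVP in the gas phase goes with the shorter H3-C3 distance at the transition state.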